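I take the drawing as it stands: `C[C-:9]([CH:4]=[CH2:3])[N+:8](C1CC1)=[CH2:5]>>C[C:9]1=[CH:4][CH2:3][CH2:5][N:8]1C1CC1`. One bond has to be made: C5-C3 forms. No bond breaks outright. C4-C3 drops to a single bond. N8-C5 drops to a single bond. C9-C4 rises to a double bond.

I check the atoms one by one. C9 carries the formal minus charge, the methyl group and the vinyl arm. The inner carbon of that arm is C4 and its end is C3. N8 carries the formal plus charge and the cyclopropyl group. Its double bond runs to the methylene end, C5, and it is joined to C9 as well. So the chain runs C3, C4, C9, N8, C5, and its two ends meet. The product has a ring of five atoms, and both formal charges are gone. The methyl group stays on C9 and the cyclopropyl group stays on N8.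

As drawn, from left to right, this step is a 1,5-electrocyclisation of a C-vinyl azomethine ylide.

Now I have the step. What I lack is its height. How high is the saddle point between these two structures? Which number do I mean when I say the barrier, given that one saddle point can carry several? Does that number move when I take the energy with another method on the geometries I already have? Does it move when a solvent model takes over?

I fix my convention before I quote anything: here the level is ωB97M-V/def2-TZVP//B3LYP-D3(BJ)/def2-SVP in the gas phase, energies are told in electronic energy and a barrier is measured from the reactant at its lowest located minimum, save where something else is named. For this ring closure the calculation gives a barrier that comes to 9.5 kcal/mol in electronic energy above the reactant at its lowest located minimum at ωB97M-V/def2-TZVP//B3LYP-D3(BJ)/def2-SVP in the gas phase. I hold on to that number and go on.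

Now I keep the geometries and change the method. Level after level on the same structures (the saddle point and the minima on both sides, from B3LYP-D3(BJ)/def2-SVP), the barrier in electronic energy above the reactant at its lowest located minimum in the gas phase reads 11.4 kcal/mol at B3LYP-D3(BJ)/def2-SVP, 11.2 kcal/mol at M06-2X/6-311+G(d,p), 9.8 kcal/mol at ωB97X-D/def2-SVP and 9.5 kcal/mol at ωB97M-V/def2-TZVP. I take the geometry's own method as my yardstick and compare one at a time. With B3LYP-D3(BJ)/def2-SVP as the reference, M06-2X/6-311+G(d,p)//B3LYP-D3(BJ)/def2-SVP moves the barrier, counted from the reactant at its lowest located minimum, by no more than 0.2 kcal/mol, in electronic energy in the gas phase: the two values count as about the same. One more comparison on that yardstick. With B3LYP-D3(BJ)/def2-SVP as the reference, ωB97X-D/def2-SVP//B3LYP-D3(BJ)/def2-SVP gives a barrier, counted from the reactant at its lowest located minimum, that is 1.6 kcal/mol lower, in electronic energy in the gas phase.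

The surroundings come last. I stay with the geometry's own method and go through two solvents, with two models each. At B3LYP-D3(BJ)/def2-SVP, in electronic energy, a conductor-like polarizable continuum model of acetonitrile in place of the gas phase moves the barrier, counted from the reactant at its lowest located minimum, by 0.1 kcal/mol: the two values count as about the same. Same solvent, other model: at B3LYP-D3(BJ)/def2-SVP, in electronic energy, the SMD (solvation model based on density) continuum model of acetonitrile in place of the gas phase moves the barrier, counted from the reactant at its lowest located minimum, by 0.6 kcal/mol: the two values count as about the same. Then I switch to the second solvent. At B3LYP-D3(BJ)/def2-SVP, in electronic energy, a conductor-like polarizable continuum model of toluene in place of the gas phase moves the barrier, counted from the reactant at its lowest located minimum, by 0.0 kcal/mol: the two values count as about the same. Again the other model: at B3LYP-D3(BJ)/def2-SVP, in electronic energy, the SMD (solvation model based on density) continuum model of toluene in place of the gas phase moves the barrier, counted from the reactant at its lowest located minimum, by 0.4 kcal/mol: the two values count as about the same.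

That leaves the place where the step leads, the closed ring.

The step has a reaction energy of -45.8 kcal/mol in electronic energy between the minima at the two ends of the path at B3LYP-D3(BJ)/def2-SVP in the gas phase. It also has a reaction energy of -53.5 kcal/mol in electronic energy between the minima at the two ends of the path at ωB97M-V/def2-TZVP//B3LYP-D3(BJ)/def2-SVP in the gas phase.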